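I have the step `Cl[C:8]1=[CH:7]C[CH:4]=[CH:3]1.FC(F)(F)[CH:5]=[O:1]>>FC(F)(F)[C@@H:5]1[C@H:7]2C[C@H:4]([CH:3]=[C:8]2Cl)[O:1]1`: which bonds have to be made and broken, and what should I allow for on its barrier?

Two bonds have to be made, C7-C5 and C4-O1. No bond is lost outright: C7-C8, C3-C4 and C5-O1 each drop to a single bond, and C8-C3 rises to a double bond. As drawn, from left to right, this step is a hetero-Diels-Alder reaction of a diene with a heterodienophile. The diene is `Cl[C:8]1=[CH:7]C[CH:4]=[CH:3]1`, a five-membered ring. Its four diene carbons run in the order C7, C8, C3, C4, and an unlabelled methylene carbon closes the ring by linking C7 to C4. C8 bears the chlorine, and C7, C3 and C4 each bear one hydrogen. The two ends of the diene are therefore C7, which stands next to the chlorine-bearing carbon, and C4, which stands next to C3. The heterodienophile is `[O:1]=[CH:5]C(F)(F)F`, trifluoroacetaldehyde. C5 is its carbonyl carbon, doubly bonded to O1, and C5 bears one hydrogen and the trifluoromethyl group. At the saddle point the reacting atoms form a ring of six atoms, and the shape is endo.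

The product is `FC(F)(F)[C@H:5]1[O:1][C@H:4]2[CH:3]=[C:8](Cl)[C@@H:7]1C2`, a bicyclic ether. Its new six-membered ring runs through C5, C7, C8, C3, C4 and O1, and the methylene carbon bridges C7 and C4. The chlorine now sits on a ring double bond, and C5 holds its hydrogen and trifluoromethyl group beside the new bond to C7 and its existing bond to the ring oxygen. C4, C5 and C7 are drawn as stereocentres.

Counted from the separated molecules: electronic energies, gas phase, geometries from B3LYP-D3(BJ)/def2-SVP throughout. +4.8 kcal/mol: by so much this step's barrier moves from B3LYP-D3(BJ)/def2-SVP, 6.1 kcal/mol, to ωB97M-V/def2-TZVP, 10.9 kcal/mol. The 638 steps of its class computed alike show +5.2 kcal/mol in the median for that change, eight of ten between +1.3 kcal/mol and +9.4 kcal/mol: this step lies inside that span. The barrier at B3LYP-D3(BJ)/def2-SVP with the class's median added came within 4.2 kcal/mol of the barrier at ωB97M-V/def2-TZVP in eight of ten or more of these steps: allow for as much on a next step of the class. This step's own sum, 11.3 kcal/mol, misses its barrier at ωB97M-V/def2-TZVP by 0.4 kcal/mol: within the allowance; with nothing added the two barriers lie 4.8 kcal/mol apart; this step is one of the 638 steps counted.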